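`C[C+]([CH:3]=[CH2:4])[C:5](C(F)(F)F)=[CH2:7]`

The bonds to name are C4-C7, C4-C3 and C5-C7, in `C[C+]([CH:3]=[CH2:4])[C:5](C(F)(F)F)=[CH2:7]>>CC1=[C:5](C(F)(F)F)[CH2:7][CH2:4][CH+:3]1`. As drawn, from left to right, this step is a 4 pi electrocyclic ring closure of a pentadienyl cation.

What is the starting cation? It is `[CH2:4]=[CH:3][C+](C)[C:5](=[CH2:7])C(F)(F)F`, an open chain of five carbons: C4, C3, a central unlabelled carbon, C5 and C7. The central carbon carries the formal positive charge and a methyl group. On one side of it, C3 and C4 are joined by a double bond; C3 bears one hydrogen and C4 bears two. On the other side, C5 and C7 are joined by a double bond; C5 bears a trifluoromethyl group and C7 bears two hydrogens. The chain therefore ends in two methylene ends, C4 and C7.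

What does the product look like? It is `CC1=[C:5](C(F)(F)F)[CH2:7][CH2:4][CH+:3]1`, a ring of five carbons: the methyl-bearing carbon, C5, C7, C4 and C3. The formal positive charge now stands on C3, which keeps its one hydrogen. The methyl-bearing carbon and C5 are joined by a double bond, and the trifluoromethyl group stays on C5. No atom is gained or lost, and the two species are isomers.

Which bonds change, and how? C4-C7 forms and joins the two methylene ends, so the chain closes to the ring. C4-C3 drops to a single bond. C5-C7 drops to a single bond. The bond between the central carbon and C3 is drawn single on both sides.

What sits on and beside the reacting atoms? C4 and C7 carry hydrogens and nothing else. The neighbour of C4 is C3, with a hydrogen on it. The neighbour of C7 is C5, with the trifluoromethyl group on it. The methyl group stands on the central carbon, which is bonded to both C3 and C5. The two arms of the chain thus differ at C3 and C5.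

What does the closure cost, and how far has C4-C7 come at the saddle point?

At B3LYP-D3(BJ)/def2-SVP in the gas phase: electronic energies, counted from the minimum at the reactant end of the path; a bond's progress is the share made of its change in Wiberg bond order between the path's two ends. This step's barrier is 8.3 kcal/mol and its reaction energy -19.1 kcal/mol. The saddle point in numbers: C4-C7 2.21 Å (bond order 0.37).

There the forming bond has come 32% of its way; in its class, 180 steps computed alike, the median is 29% and eight of ten lie between 21% and 43%: this step lies inside that span. Of these steps the half with a reaction energy of -21.1 kcal/mol or under has its saddle points at a median of 25%, the other half at 38%: in this class the bonds have come less far at the saddle points of the more downhill steps; this step is of the less downhill half. Beside two other classes computed alike, from the most downhill on, each with its median reaction energy and the median of how far the bonds have come at its saddle points: a 1,2-shift of hydrogen in a singlet carbene, 127 steps: -55.2 kcal/mol, 48%; this step's class, 180 steps: -21.1 kcal/mol, 29%; a loss of dinitrogen from a 2,5-disubstituted tetrazole to a nitrile imine, 256 steps: +19.1 kcal/mol, 68%. In this step's class the bonds have come within 14 points of the class's median in eight of ten or more of the steps: so much to allow for on a next step of the class; less far the more downhill that next step is.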